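`Fc1cccc(/[CH:6]=[CH:2]/[CH2:4][O:1][CH:5]=[CH2:7])c1`

The bonds of this rearrangement change within a ring of six reacting atoms, O1, C5, C7, C6, C2 and C4, and the calculation finds that ring as a chair at the transition state. The reactant `Fc1cccc(/[CH:6]=[CH:2]/[CH2:4][O:1][CH:5]=[CH2:7])c1` is an allyl vinyl ether. O1 links the methylene carbon C4 to the vinyl carbon C5, C5 is doubly bonded to the terminal carbon C7, and C4 is attached to C2, which is doubly bonded to C6. C6 carries the fluorophenyl ring. The product `Fc1cccc([C@H:6]([CH2:7][CH:5]=[O:1])[CH:2]=[CH2:4])c1` is an aldehyde in which C6 has become a stereocentre bearing the aryl group, a vinyl group and the chain that ends in the carbonyl.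

Reading one drawing against the other gives the list of changes. C7-C6 forms. O1-C4 breaks. C5-O1 rises to a double bond, and so does C4-C2. C7-C5 drops to a single bond, as does C2-C6. One sigma bond is exchanged for another across the ring, and the two double bonds shift.

The drawings leave three matters open. Do the new carbon-carbon bond and the departing carbon-oxygen bond change at the same pace, or one after the other? Where along the path does the transition state lie? How high is the barrier?

Two conventions are needed for what comes next. On the bonding side, by bond order is meant the Wiberg bond order in the IAO basis, by charge the IAO charge. On the energetic side, what follows is electronic energy at B3LYP-D3(BJ)/def2-SVP in the gas phase wherever nothing else is named, with each barrier counted from the minimum at the reactant end of the path.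

The place to start looking is the two ends of the ring, where C7 faces C6 and where O1 still holds C4. In the computed path, at 4% of the stretch of the path in which the bonds change the electronic energy at B3LYP-D3(BJ)/def2-SVP in the gas phase is 12.7 kcal/mol above the minimum at the reactant end of the path, with C7-C6 at 2.67 Å (bond order 0.05), O1-C4 at 1.51 Å (0.85).

The position of the saddle point is the next matter, and here the transition state lies at 41% of the stretch of the path in which the bonds change. Its height comes out as a 26.1 kcal/mol barrier in electronic energy above the minimum at the reactant end of the path at B3LYP-D3(BJ)/def2-SVP in the gas phase. A single-point evaluation on the same geometry yields a 31.7 kcal/mol barrier in electronic energy above the minimum at the reactant end of the path at ωB97M-V/def2-TZVP//B3LYP-D3(BJ)/def2-SVP in the gas phase.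

Beyond the saddle point the same two contacts remain the ones to watch, now on the product side of the path. There, at 73% of the stretch of the path in which the bonds change the electronic energy at B3LYP-D3(BJ)/def2-SVP in the gas phase is 15.7 kcal/mol above the minimum at the reactant end of the path, with C7-C6 at 1.99 Å (bond order 0.68), O1-C4 at 2.31 Å (0.10).

The question of pace between the two sigma bonds remains, and the bond-order analysis settles it: along the path C7-C6 lags behind O1-C4.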